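Let us write the step on the board, `C/[N:3]=[CH:4]/[C@@H:6](C)[C:9]#N>>C[N:3]([C:9]#N)/[CH:4]=[CH:6]\C`, and name the bonds that have to change. N3-C9 forms and C6-C9 breaks. C6-C4 rises to a double bond, and C4-N3 drops to a single bond.

Now we read the drawing atom by atom. In the reactant the cyano group is bonded to C6 through C9, and C6 also carries a methyl group and a hydrogen. C4 links C6 to N3, and N3 carries the other methyl group. In the product C9 is bonded to N3, so the cyano group has moved from carbon to nitrogen across C4. Both methyl groups stay on their atoms. C6 is a stereocentre as drawn, and in the product it is one end of the carbon-carbon double bond.

At the saddle point the reacting atoms N3, C4, C6 and C9 form a ring of four atoms. We have that saddle point and the minima on both sides of it optimised at B3LYP-D3(BJ)/def2-SVP, in the gas phase. The other two levels, M06-2X/def2-TZVP and ωB97M-V/def2-TZVP, are single points on those structures.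

What do we want to know? How high is the barrier at each level? How far does the number differ from one level to the next? One convention goes on the board now: barriers are counted from the minimum at the reactant end of the path; unless something else is named they are given in electronic energy, in the gas phase, at B3LYP-D3(BJ)/def2-SVP.

We take the shifts one level at a time. Going from B3LYP-D3(BJ)/def2-SVP to M06-2X/def2-TZVP//B3LYP-D3(BJ)/def2-SVP, in electronic energy in the gas phase, raises the barrier, counted from the minimum at the reactant end of the path, by 4.6 kcal/mol. Now the second single point: going from B3LYP-D3(BJ)/def2-SVP to ωB97M-V/def2-TZVP//B3LYP-D3(BJ)/def2-SVP, in electronic energy in the gas phase, raises the barrier, counted from the minimum at the reactant end of the path, by 4.9 kcal/mol.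

Next we write up the barriers themselves. Keeping the structures of the saddle point and of the minima on both sides as B3LYP-D3(BJ)/def2-SVP gave them, the barrier in electronic energy above the minimum at the reactant end of the path in the gas phase is 65.5 kcal/mol at B3LYP-D3(BJ)/def2-SVP, 70.1 kcal/mol at M06-2X/def2-TZVP and 70.4 kcal/mol at ωB97M-V/def2-TZVP.

That leaves the two ends of the path, the minima of the reactant and the product. For this cyano transfer the calculation arrives at a reaction energy in electronic energy between the minima at the two ends of the path at B3LYP-D3(BJ)/def2-SVP in the gas phase that comes to 5.9 kcal/mol. Next comes a reaction energy in electronic energy between the minima at the two ends of the path at M06-2X/def2-TZVP//B3LYP-D3(BJ)/def2-SVP in the gas phase that comes to 7.7 kcal/mol. The third entry on the board is a reaction energy in electronic energy between the minima at the two ends of the path at ωB97M-V/def2-TZVP//B3LYP-D3(BJ)/def2-SVP in the gas phase that comes to 9.8 kcal/mol.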